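How high is the barrier for this step? We put the drawing on the board: `[Pd+:4](<-[P:3](C1CCCCC1)(C1CCCCC1)C1CCCCC1)([c:5]1cccc2NC(=NS(=O)(=O)c21)NC1CCC1)<-[OH:6][B-:1]1(OCCO1)[c:2]1ccc(cc1)F>>[Pd:4]([c:2]1ccc(F)cc1)(<-[OH:6][B:1]1OCCO1)([c:5]1cccc2NC(=NS(=O)(=O)c12)NC1CCC1)<-[P:3](C1CCCCC1)(C1CCCCC1)C1CCCCC1`. What happens here is the transmetalation of an aryl boronate to palladium. On Pd4 we read a positive charge, the hydroxyl oxygen O6, and the aryl carbon C5, which belongs to a benzene ring fused to a six-membered ring holding a sulfonyl group and a cyclobutylamino group. The phosphine is tricyclohexylphosphine, bound through P3. On B1 we read a negative charge, O6, the two oxygens of a five-membered glycol ring, and C2 of a para-fluorophenyl group. The drawing leaves it out, but C2 bridges B1 and Pd4 from the start. Pd4-C2 forms and C2-B1 breaks. The origin of structures and energies is OrbMol v2 (a neural network potential).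

A forecaster saw this drawing and reasoned from it alone. The forecaster took the anionic, four-coordinate boron as making its bond to C2 electron-rich and polarised toward carbon, and judged that the pull of the cationic metal on that carbon offset the strain of the four-membered ring through Pd4, O6, B1 and C2. The transfer looked like an intramolecular electrophilic substitution at the ipso carbon, with B1 flattening toward a neutral three-coordinate boron and O6 staying on as a weak donor. The para fluorine seemed to cost C2 only a little nucleophilicity, the cyclohexyl groups seemed to add a little strain, and the electron-poor sulfonyl-bearing aryl seemed to keep palladium electrophilic. The preorganised precursor suggested a low barrier, though not a vanishing one, as a stabilising starting contact had to tighten through a strained ring. The saddle point was placed fairly early to central, with the forming bond already near its final length and the breaking bond stretched a little past its normal value.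

Now the calculation goes up beside that forecast. The potential mimics ωB97M-V in def2-TZVPD. We begin with the energies. The zero is the starting minimum, with gas-phase electronic energy, save where noted. The board now carries a climb of 13.0 kcal/mol in electronic energy to the saddle point and 12.0 kcal/mol as the free energy of activation at 298 K (low modes treated after Grimme). The path started from a single initial conformer. On the barrier in electronic energy the forecaster offered 10.0 kcal/mol, which is 3.0 kcal/mol too low. End minus start is 0.6 kcal/mol in electronic energy, too little to call one the lower; in free energy at 298 K the end lies at -0.6 kcal/mol against the start.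

The geometry comes next, and we take the forming bond first. Around Pd4, C2 faces P3 and O6 faces C5 at the top. Pd4-C2 comes to 2.14 Å at the top, against 2.38 Å at the outset and 2.04 Å at the finish. The forecast of 2.20 Å for the forming bond at the transition state was 0.06 Å too long. C2-B1 runs from 1.63 Å at the outset to 2.01 Å at the top. On the breaking bond at the saddle point the forecaster said 1.86 Å, which is 0.15 Å too short. At the top B1-O6 stands at 1.46 Å; it is 1.56 Å at the outset and 1.39 Å at the finish. The angle Pd4-C2-B1 is 86° at the outset and 76° at the top. At the outset Pd4-O6 is 2.12 Å, at the top 2.15 Å. At the outset the angle C5-Pd4-O6 is 175°, at the top 171°, at the finish 173°. This is a single step of the cycle, from a complex taken as already formed.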